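The ring of atoms in which the bonds change can be read from the labelled reaction `COC(=O)[C:8](C(=O)OC)=[N+:6]=[N-:4].c1coc([C:7]#[CH:9])n1>>COC(=O)[C:8]1(C(=O)OC)[N:6]=[N:4][CH:9]=[C:7]1c1ncco1`: at the saddle point it holds five atoms, C8, N6, N4, C9 and C7. As drawn, from left to right, this step is a 1,3-dipolar cycloaddition of a diazo compound to an alkyne.

In `COC(=O)[C:8](=[N+:6]=[N-:4])C(=O)OC`, C8 carries two ester groups and is bonded to N6, which bears a formal positive charge; N6 is bonded to N4, which bears a formal negative charge. In `[CH:9]#[C:7]c1ncco1`, C7 and C9 are joined by a triple bond; C7 carries a ring of carbon, nitrogen and oxygen atoms, and C9 carries hydrogen. Two bonds form, C8-C7 and N4-C9. C8-N6 drops to a single bond, and C7-C9 stands as a double bond on the product side. In the product `COC(=O)[C:8]1(C(=O)OC)[N:6]=[N:4][CH:9]=[C:7]1c1ncco1`, C8 holds both ester groups and is bonded to C7 and N6, and C9 keeps its hydrogen.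

The drawings give the bonds, and they give no energies. How high is the barrier of this step, and what reaction energy stands beside it? How far does each number differ from one level of theory to the next?

The saddle point and the minima on both sides were optimised at B3LYP-D3(BJ)/def2-SVP, the geometry's own level; each further level is a single point on those geometries. The level is B3LYP-D3(BJ)/def2-SVP in the gas phase, the energies are given in electronic energy and a barrier is counted from the separated molecules, unless something else is named. The optimised structures give the step a 14.9 kcal/mol barrier above the separated molecules, in electronic energy at B3LYP-D3(BJ)/def2-SVP in the gas phase. Between its two sides, the calculation places a -44.5 kcal/mol reaction energy between the separate, relaxed molecules of the two sides, in electronic energy at B3LYP-D3(BJ)/def2-SVP in the gas phase.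

What happens when the basis set is changed? The next level is B3LYP-D3(BJ)/6-31G(d), with the same functional and another basis set. Its single points give a 13.8 kcal/mol barrier above the separated molecules, in electronic energy at B3LYP-D3(BJ)/6-31G(d)//B3LYP-D3(BJ)/def2-SVP in the gas phase. For the two sides of the step they give a -47.7 kcal/mol reaction energy between the separate, relaxed molecules of the two sides, in electronic energy at B3LYP-D3(BJ)/6-31G(d)//B3LYP-D3(BJ)/def2-SVP in the gas phase. In electronic energy in the gas phase, the change from B3LYP-D3(BJ)/def2-SVP to B3LYP-D3(BJ)/6-31G(d)//B3LYP-D3(BJ)/def2-SVP lowers the barrier, counted from the separated molecules, by 1.1 kcal/mol.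

Next in the series stands B3LYP/6-31G(d), on the same basis set. The saddle point here comes out with a 24.7 kcal/mol barrier above the separated molecules, in electronic energy at B3LYP/6-31G(d)//B3LYP-D3(BJ)/def2-SVP in the gas phase. The two sides of the step are separated by a -38.8 kcal/mol reaction energy between the separate, relaxed molecules of the two sides, in electronic energy at B3LYP/6-31G(d)//B3LYP-D3(BJ)/def2-SVP in the gas phase. In electronic energy in the gas phase, the change from B3LYP-D3(BJ)/def2-SVP to B3LYP/6-31G(d)//B3LYP-D3(BJ)/def2-SVP raises the barrier, counted from the separated molecules, by 9.8 kcal/mol.

One further functional remains, and with it the series returns to the basis set of the geometry's own level: PBE0-D3(BJ)/def2-SVP. The single points there give a 14.4 kcal/mol barrier above the separated molecules, in electronic energy at PBE0-D3(BJ)/def2-SVP//B3LYP-D3(BJ)/def2-SVP in the gas phase. Across the step they give a -52.6 kcal/mol reaction energy between the separate, relaxed molecules of the two sides, in electronic energy at PBE0-D3(BJ)/def2-SVP//B3LYP-D3(BJ)/def2-SVP in the gas phase. In electronic energy in the gas phase, the change from B3LYP-D3(BJ)/def2-SVP to PBE0-D3(BJ)/def2-SVP//B3LYP-D3(BJ)/def2-SVP moves the barrier, counted from the separated molecules, by 0.5 kcal/mol: the two values count as about the same.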